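`CC(=O)/[CH:8]=[S+:4]/[O-:1].C[C:3](C)=[CH:2]CC#N`

The ring in which the bonds change has five atoms, O1, S4, C8, C3 and C2, and it closes in this step: `CC(=O)/[CH:8]=[S+:4]/[O-:1].C[C:3](C)=[CH:2]CC#N>>CC(=O)[C@H:8]1[S:4][O:1][C@H:2](CC#N)[C:3]1(C)C`. The step drawn here, read from left to right, is a 1,3-dipolar cycloaddition of a sulfine (a thiocarbonyl oxide) to an alkene. This sulfine has two forms, and this step starts from the one with the larger group on carbon across from the oxygen; its barrier and reaction energy count from that form alone.

What do the two molecules bring to the ring? Of the two, partner A is `CC(=O)/[CH:8]=[S+:4]/[O-:1]`, which bears O1, S4 and C8, and partner B is `C[C:3](C)=[CH:2]CC#N`, which bears C2 and C3. In partner A, C8 carries one hydrogen and an acetyl group and is double-bonded to S4, and S4 carries O1. In partner B, C3 carries two methyl groups, and C2 carries one hydrogen and the cyanomethyl group. Two bonds form, C8-C3 and O1-C2. In the drawn product, C8-S4 and C3-C2 are single bonds, so each of them drops to a single bond. The ring then runs from C8 through S4, O1, C2 and C3 back to C8, with the acetyl group on C8, the cyanomethyl group on C2 and both methyl groups on C3.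

Does the ring close in one run, or does the path pass through an intermediate? The path has a single stage. For what comes next, bond orders are Wiberg bond orders in the IAO basis and charges are IAO charges, at B3LYP-D3(BJ)/def2-SVP.

Do the new bonds grow in step, or does one of them run ahead? Along the way, along the path O1-C2 and C8-C3 change together. The saddle point itself has a single imaginary frequency of 441i cm-1 and lengths of 2.27 Å for C8-C3 and 2.07 Å for O1-C2 at the transition state. The finished ring has C8-C3 at 1.57 Å at the product end of the path and O1-C2 at 1.41 Å.

How far has each new bond come at that point? The bond order of C8-C3 at the transition state, 0.35, and that of O1-C2, 0.36, are about the same, and at the transition state, O1-C2 and C8-C3 are about equally far along. Where between the two ends does the saddle point lie? On average the two forming bonds stand at 37% of their change in bond order at the transition state, and this is an early transition state. At the transition state, the bonds inside the partners show C8-S4 with a bond order of 1.26 at the transition state, C3-C2 with a bond order of 1.42 and S4-O1 with a bond order of 1.13.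

Which partner hands electrons to the other? In the calculation, partner B has given up 0.17 e of charge at the transition state. The frontier orbitals give the same direction of flow, for the gap from the HOMO of partner A to the LUMO of partner B at B3LYP-D3(BJ)/def2-SVP, 7.3 eV, is larger than the gap from the HOMO of partner B to the LUMO of partner A at B3LYP-D3(BJ)/def2-SVP, 3.7 eV.

How high is the climb to this point? The level is B3LYP-D3(BJ)/def2-TZVP//B3LYP-D3(BJ)/def2-SVP in the gas phase, the energies are given in electronic energy and a barrier is counted from the complex of the two partners, unless something else is named. The calculation gives a barrier of 24.1 kcal/mol at B3LYP-D3(BJ)/def2-TZVP//B3LYP-D3(BJ)/def2-SVP in the gas phase, in electronic energy, above the complex of the two partners.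

What does it cost to bend each partner into its shape at the saddle point? Here, the electronic distortion energy of partner A at B3LYP-D3(BJ)/def2-SVP in the gas phase, 15.2 kcal/mol, is larger than that of partner B, 12.8 kcal/mol. The balance against the attraction of the two partners comes out like this: the 15.2 kcal/mol of electronic energy to distort partner A, the 12.8 kcal/mol of electronic energy to distort partner B and the electronic interaction energy of -21.4 kcal/mol between them add up to the barrier of 6.6 kcal/mol in electronic energy above the separated molecules at B3LYP-D3(BJ)/def2-SVP in the gas phase.

Where does the step end? Its end point lies at a reaction energy of -15.6 kcal/mol at B3LYP-D3(BJ)/def2-TZVP//B3LYP-D3(BJ)/def2-SVP in the gas phase, in electronic energy, between the minima at the two ends of the path. On the same geometries the more reliable ωB97M-V/def2-TZVP gives this step a barrier of 26.7 kcal/mol above the complex of the two partners and a reaction energy of -27.4 kcal/mol.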